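`c1cc([C:9]([O:4][CH2:7][C:6]#[CH:5])=[CH2:1])ccn1`

A: My ether here turns into a ketone that carries an allene. Where on the path does the transition state lie, and how high is it?

B: Begin with the ring of six atoms in which the bonds change: C1, C9, O4, C7, C6 and C5. The reaction as drawn is `c1cc([C:9]([O:4][CH2:7][C:6]#[CH:5])=[CH2:1])ccn1>>c1cc([C:9](=[O:4])[CH2:1][CH:5]=[C:6]=[CH2:7])ccn1`. Walk along those atoms in the reactant. C1 is a methylene end, double-bonded to C9. C9 bears the pyridine ring and is single-bonded to O4. O4 is joined to C7, a methylene group, and C7 is joined to C6, which is triple-bonded to C5, the terminal carbon. Drawn as a chain, C1 and C5 are its two ends, and O4-C7 is the link in its middle. Six atoms in a row have five bonds between them; C1-C5 closes the row into a ring, and O4-C7 stands across from it in that ring.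

Now the product. C1 is bonded to C5 and to C9, C9 is double-bonded to O4, and C5, C6 and C7 make up the allene, with C7 as a methylene end. C1-C5 forms and O4-C7 breaks. C9-O4 rises to a double bond, C1-C9 drops to a single bond, and C7-C6 rises to a double bond. C6-C5 is drawn triple on the left of the arrow and double on the right. C5 carries one hydrogen in both structures, C1 and C7 carry two, and the pyridine ring stays on C9, with its nitrogen across that ring from the carbon bonded to C9. As drawn, from left to right, this step is a propargyl Claisen-type [3,3]-sigmatropic rearrangement to an allene.

Two conventions hold for all the numbers from here on. The level is B3LYP-D3(BJ)/def2-SVP in the gas phase and the energies are given in electronic energy, unless something else is named; a barrier is counted from the minimum at the reactant end of the path. Bond orders are Wiberg bond orders in the IAO basis and charges are IAO charges.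

Now watch two pairs of atoms, C1 with C5 and O4 with C7. 2% into the stretch of the path in which the bonds change, the electronic energy at B3LYP-D3(BJ)/def2-SVP in the gas phase stands at 12.3 kcal/mol above the minimum at the reactant end of the path; C1-C5 is 2.62 Å long (bond order 0.05), O4-C7 is 1.47 Å long (0.88).

Where does the transition state lie? The transition state lies at 40% of the stretch of the path in which the bonds change.

How high does the path stand at that saddle point? The calculation gives a barrier in electronic energy above the minimum at the reactant end of the path at B3LYP-D3(BJ)/def2-SVP in the gas phase that comes to 22.2 kcal/mol. Beside it stands a barrier in electronic energy above the minimum at the reactant end of the path at ωB97M-V/def2-TZVP//B3LYP-D3(BJ)/def2-SVP in the gas phase that comes to 27.4 kcal/mol.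

How far have the bond changes come at that saddle point? Judged by how far the bond changes have come at the transition state, 36% on average (under 40% early, over 60% late), the transition state is early; the per cent of the stretch says where it lies on the way, which is another measure. Along the path the bonds change in one stage.

Turn back to C1-C5 and O4-C7 on the product side of the saddle point. 76% into the stretch of the path in which the bonds change, the electronic energy at B3LYP-D3(BJ)/def2-SVP in the gas phase stands at 1.5 kcal/mol above the minimum at the reactant end of the path; C1-C5 is 1.63 Å long (bond order 0.88), O4-C7 is 2.04 Å long (0.17). The point at 76% of that stretch is not the path's end: its energy stands 29.9 kcal/mol above the minimum at the product end of the path. The step has a -28.4 kcal/mol reaction energy in electronic energy between the minima at the two ends of the path at B3LYP-D3(BJ)/def2-SVP in the gas phase.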